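Read as drawn, the reaction `C/[CH:9]=[N+:6]1\CCC(=O)[N-:8]1.[CH2:7]=[O:1]>>C[C@H:9]1[N:6]2CCC(=O)[N:8]2[CH2:7][O:1]1` places a methyl group and one hydrogen on C9, which is double-bonded to N6. The ring partner is built on a five-membered ring that holds two nitrogen atoms bonded to each other, two methylene groups and a carbonyl group. N6 carries the formal positive charge, and the ring continues from it through the two methylene groups. N8, bonded directly to N6, carries the formal negative charge, and the carbonyl group of the ring sits next to it. The second partner is a bare carbonyl unit: C7 holds two hydrogens and is double-bonded to O1.

As drawn, from left to right, this step is a 1,3-dipolar cycloaddition of an azomethine imine to a carbonyl group.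

Two bonds form, C9-O1 and N8-C7. Each new bond joins an atom of one partner to an atom of the other: C9 and N8, linked through N6, belong to the ring partner, and O1 and C7 belong to the carbonyl partner. C9-N6 drops to a single bond in the same step, and O1-C7 drops to a single bond too. In the drawn product C9 holds the methyl group, one hydrogen, N6 and O1, and C7 holds two hydrogens, O1 and N8. The new bonds close a ring through C9, O1, C7, N8 and N6, and the original ring stays beside it, so both nitrogen atoms stand at the junction of the two rings. Neither nitrogen atom carries a formal charge in the drawn product.

In what follows, unless something else is named, barriers are counted from the complex of the two partners and given in electronic energy, in the gas phase, at B3LYP-D3(BJ)/def2-SVP, and the bond orders are of Wiberg's kind, in the IAO basis and the charges are IAO charges.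

The pairs of atoms to watch on the path are C9 with O1 and N8 with C7: 1% of the way along the stretch of the path in which the bonds change, the electronic energy at B3LYP-D3(BJ)/def2-SVP in the gas phase lies 1.3 kcal/mol above the complex of the two partners; C9-O1 measures 2.51 Å (bond order 0.06), N8-C7 measures 2.38 Å (0.15). Along the path the bonds change in one stage.

How high is the barrier of this step? In the calculation, the step has a barrier of 7.2 kcal/mol at B3LYP-D3(BJ)/def2-SVP in the gas phase, in electronic energy, above the complex of the two partners. Beside it stands a barrier of 6.7 kcal/mol at ωB97M-V/def2-TZVP//B3LYP-D3(BJ)/def2-SVP in the gas phase, in electronic energy, above the complex of the two partners.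

Where does the transition state lie? The transition state lies at 51% of the stretch of the path in which the bonds change. Is it early or late? Early or late is judged here by the bond orders: on average the two forming bonds have come 39% of their way at the transition state (early under 40%, late over 60%), which makes it early; the place on the way, in per cent of the stretch, is a second measure.

At that point the bonds to read are C9-O1 and N8-C7: 51% of the way along the stretch of the path in which the bonds change, the electronic energy at B3LYP-D3(BJ)/def2-SVP in the gas phase lies 7.2 kcal/mol above the complex of the two partners; C9-O1 measures 2.04 Å (bond order 0.30), N8-C7 measures 1.90 Å (0.50). At 51% of that stretch the path is not yet at its end: the energy there lies 26.7 kcal/mol above the minimum at the product end of the path. The calculation gives a -19.5 kcal/mol reaction energy at B3LYP-D3(BJ)/def2-SVP in the gas phase, in electronic energy, between the minima at the two ends of the path.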